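Student: What does the transition state look like in `COC(=O)C[N:9](C)C.COC(=O)[CH2:3][Cl:2]>>COC(=O)C[N+:9](C)(C)[CH2:3]C(=O)OC.[Cl-:2]`, and how much does it cost to reach it?

Tutor: On seeing these structures the forecaster reasoned that N9 would attack C3 and expel the chlorine. Let us read the drawing with that thought in mind. N9 carries two methyl groups and a methylene that leads to an ester group, and C3 carries Cl2 and a second ester group. As drawn, from left to right, this step is a Menshutkin reaction (an amine with an alkyl halide). Partner A is `COC(=O)C[N:9](C)C`, which bears N9, and partner B is `COC(=O)[CH2:3][Cl:2]`, which bears Cl2 and C3. N9-C3 forms and C3-Cl2 breaks; N9 ends with a formal positive charge and Cl2 leaves as chloride.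

Now follow the forecaster a little further. It reasoned that the ester group beside C3 would stabilise the partial negative charge developing at that carbon. It reasoned that the ester-bearing methylene on N9 would reduce the nucleophilicity of that nitrogen somewhat. The surrounding medium should stabilise the separation of charge at the transition state. The forecaster judged that the barrier above the complex of the two partners would be set by this balance of a helped carbon and a weakened amine. For the geometry the forecaster expected C3-Cl2 to be clearly stretched at the transition state. N9-C3 should still be long there compared with a finished bond. It inferred from these two bonds that the transition state would be central.

Let us turn to the calculation, one question at a time. Before any numbers, here is the convention: unless something else is named, an energy here is an electronic energy at ωB97M-V/def2-TZVP on geometries from B3LYP-D3(BJ)/ma-def2-SVP (with p functions on hydrogen) in a conductor-like polarizable continuum model of acetonitrile, and a barrier is counted from the complex of the two partners; the geometries were optimised in that medium too. The path has a single stage.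

The frontier orbitals are a good place to begin. Partner A offers the HOMO of partner A at -5.9 eV at B3LYP-D3(BJ)/ma-def2-SVP (with p functions on hydrogen), and partner B offers the LUMO of partner B at -1.3 eV at B3LYP-D3(BJ)/ma-def2-SVP (with p functions on hydrogen). The gap from the HOMO of partner B to the LUMO of partner A at B3LYP-D3(BJ)/ma-def2-SVP (with p functions on hydrogen), 7.9 eV, is larger than the gap from the HOMO of partner A to the LUMO of partner B at B3LYP-D3(BJ)/ma-def2-SVP (with p functions on hydrogen), 4.6 eV.

Next, take the bond that breaks. Partner B begins with C3-Cl2 at 1.83 Å at the reactant end of the path. The calculated path then passes through C3-Cl2 at 2.27 Å at the transition state. The forecast of 2.35 Å for C3-Cl2 is 0.08 Å longer than the calculated value and counts as a hit.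

The bond that forms has a finished length to compare with, N9-C3 at 1.51 Å at the product end of the path. Back along the path, the calculation has N9-C3 at 2.22 Å at the transition state. The forecast of 2.15 Å for N9-C3 is 0.07 Å shorter than the calculated value and counts as a hit.

Lengths alone do not tell us how far each bond has come, so we need a second measure, and for that the charges are IAO charges and the bond orders are of Wiberg's kind, in the IAO basis, at B3LYP-D3(BJ)/ma-def2-SVP (with p functions on hydrogen). The optimised structure has an N9-C3 bond order of 0.32 at the transition state and a C3-Cl2 bond order of 0.49. N9-C3 stands at 33% of its change in bond order, and C3-Cl2 stands at 49% of its change in bond order. On average the two forming and breaking bonds stand at 41% of their change in bond order, with a synchronicity of 0.81 at the transition state. On the look of this saddle point, the blind forecast that the transition state would be central holds: this is a central transition state.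

You can also follow the electrons. Among the charges, the calculation sets N9 with a charge of -0.23 e at the reactant end of the path beside N9 with a charge of -0.12 e at the transition state. In the same way it sets Cl2 with a charge of -0.14 e at the reactant end of the path beside Cl2 with a charge of -0.55 e at the transition state. Partner A has given up 0.32 e of charge at the transition state, and partner B has taken up 0.32 e of charge at the transition state.

That leaves your second question, the cost. Across the whole path the calculation arrives at a reaction energy of -15.4 kcal/mol in electronic energy between the minima at the two ends of the path at ωB97M-V/def2-TZVP//B3LYP-D3(BJ)/ma-def2-SVP (with p functions on hydrogen) in a conductor-like polarizable continuum model of acetonitrile. What remains is the height of the climb, which the calculation gives as a barrier in electronic energy above the complex of the two partners at ωB97M-V/def2-TZVP//B3LYP-D3(BJ)/ma-def2-SVP (with p functions on hydrogen) in a conductor-like polarizable continuum model of acetonitrile that comes to 17.7 kcal/mol. The blind forecast of 21.0 kcal/mol for the barrier in electronic energy above the complex of the two partners at ωB97M-V/def2-TZVP//B3LYP-D3(BJ)/ma-def2-SVP (with p functions on hydrogen) in a conductor-like polarizable continuum model of acetonitrile lies 3.3 kcal/mol over the calculated value.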